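`[CH2:4]=[N+:9]=[N-:3].c1coc([C:2]#[CH:8])n1>>c1coc([C:2]2=[CH:8][CH2:4][N:9]=[N:3]2)n1`

`C[CH:4]=[N+:9]=[N-:3].c1coc([C:2]#[CH:8])n1>>C[C@H:4]1[N:9]=[N:3][C:2](c2ncco2)=[CH:8]1`

The two reactions drawn here belong to one class: read from left to right, each is a 1,3-dipolar cycloaddition of a diazo compound to an alkyne.

The hydrogen member and the methyl member share one alkyne, `[CH:8]#[C:2]c1ncco1`: an oxazole ring is bonded, through its carbon between oxygen and nitrogen, to alkyne carbon C2, and the other alkyne carbon, C8, bears a hydrogen. The diazo unit is also common to both: C4 is double-bonded to N9 and N9 to N3, with the formal positive charge on N9 and the formal negative charge on N3. In each member two bonds form, C4-C8 and N3-C2, and no bond breaks. As drawn, C4-N9 drops to a single bond, and C8-C2 becomes a double bond. The one group that differs stands on C4: a hydrogen in the hydrogen member, a methyl group in the methyl member, in each case beside one further hydrogen on C4. It therefore sits directly on an atom that gains a bond. Each product is a five-membered ring of C2, C8, C4, N9 and N3, with double bonds at C8-C2 and N9-N3 and the oxazole ring on C2. C4 is a ring methylene carbon in the product of the hydrogen member and bears the methyl group in the product of the methyl member.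

No lower barrier is named where the two lie within 1.0 kcal/mol; the zero of both barriers is the separated molecules; the energies in both media rest on the geometries optimised in the gas phase; every barrier below is an electronic energy at B3LYP-D3(BJ)/def2-SVP.

In the gas phase one finds a barrier of 10.7 kcal/mol for the hydrogen member and of 8.3 kcal/mol for the methyl member; between the two lies a gap of 2.4 kcal/mol, the methyl member being the lower.

The hydrogen member's barrier stands at 9.8 kcal/mol and the methyl member's at 7.4 kcal/mol in a conductor-like polarizable continuum model of acetonitrile: the methyl member has the lower one, by 2.4 kcal/mol.

Going from the gas phase to the conductor-like model of acetonitrile, the barrier of the hydrogen member moves by -0.9 kcal/mol, that of the methyl member by -0.9 kcal/mol: taken as the methyl member's barrier less the hydrogen member's, the gap is -2.4 kcal/mol before the change and after, no move to the tenth.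

Among 326 counted pairs that 312 reactions of the class form, the same change of medium moves a barrier by 1.5 kcal/mol in the median and a pair's gap by 0.6 kcal/mol, sizes without sign; eight of ten gaps move by 1.4 kcal/mol or less; among the 225 pairs with a called gap in the gas phase the order is the same in the conductor-like model of acetonitrile for 203, the other way round for 1 and too close to call for 21; this pair is one of those counted.

With a further pair of the class in view, the gap in the conductor-like model of acetonitrile is estimated as the gap in the gas phase, plus or minus 1.4 kcal/mol in eight cases of ten; a single barrier is another matter: its median move, 1.5 kcal/mol, is at least twice the gap's, 0.6 kcal/mol; the 1.4 kcal/mol comes from the spread of the gaps' moves and holds nothing of the error of the continuum model.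

This pair's own move of the gap, 0.0 kcal/mol, lies within the 1.4 kcal/mol of eight in ten; and the order stands: the lower barrier is the methyl member's in the gas phase and in the conductor-like model of acetonitrile.

How often such an estimate holds was counted on some computed cases of the class; for further cases it may hold less often.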